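I start with what the forecaster could see. It had the two drawn structures, the list of bonds that change, the method and the medium. It had no energy, no length, no bond order. So I do the same and read the drawings before anything else.

The reactant is `C[C@@H:8](O[C:4](O)=[O:3])[C:1](=O)O`. C8 carries a methyl group, a carboxyl group through C1, and an oxygen that leads on to C4. C4 is a carbonate carbon, with a hydroxyl group and a doubly bonded O3. The product is `C[C@H:8]1O[C@@:4]1(O)[O:3][C:1](=O)O`. There C8, C4 and the linking oxygen make a ring of three atoms. The carboxyl carbon C1 now hangs on O3.

I list the changes. C8-C1 breaks. C8-C4 forms. C1-O3 forms. C4-O3 drops to a single bond. The four reacting atoms C8, C1, O3 and C4 close a loop, so the carboxyl group is handed round from carbon to oxygen inside one molecule.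

Now the forecast. The forecaster reasoned that the product side costs a great deal of energy. It argued that a small ring is built and that a carbonyl group at C4 is given up. It thought that a stable carbon-carbon bond to a carboxyl group would have to break with no ionic help in the gas phase. The forecaster judged that the methyl group on C8 and the nucleophilic oxygen O3 would help somewhat, but it thought that neither would make the step easy. The forecaster therefore expected a high barrier. It reasoned that a step so costly should have a late, product-like transition state. It pictured the migrating carbon bridging in a tight arrangement. It expected C8-C1 to be strongly stretched there, and it expected C8-C4 to be largely made already.

I turn to the calculation. The saddle point is a genuine one, with a single imaginary frequency of 661i cm-1. The reacting atoms form a ring of four atoms there. I take the bonds one at a time.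

I look at the closing carbon-carbon contact. The optimised structure has C8-C4 at 1.93 Å at the transition state. On that distance, the forecast of 1.90 Å for C8-C4 is 0.03 Å shorter than the calculated value and counts as a hit. For reference, the ring bond ends with C8-C4 at 1.47 Å at the product end of the path.

Next the bond that lets the carboxyl group go. It starts with C8-C1 at 1.53 Å at the reactant end of the path. At the top I find C8-C1 at 2.18 Å at the transition state. The forecast of 2.25 Å for C8-C1 is 0.07 Å longer than the calculated value and counts as a hit.

The third bond is the new link to oxygen. The calculation places C1-O3 at 1.47 Å, and the path ends with C1-O3 at 1.33 Å at the product end of the path.

Which motion carries the molecule over the top? In the imaginary mode, C8-C1 makes up 52% of the stretching of the three forming and breaking bonds in the imaginary mode. Beside it, C8-C4 makes up 36% of the stretching of the three forming and breaking bonds in the imaginary mode, and C1-O3 makes up 12% of the stretching of the three forming and breaking bonds in the imaginary mode.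

Now the height. One convention must be fixed: energies are given in electronic energy at ωB97M-V/def2-TZVP//B3LYP-D3(BJ)/def2-SVP in the gas phase, unless something else is named, and a barrier is counted from the minimum at the reactant end of the path. The step itself comes with a 35.9 kcal/mol reaction energy in electronic energy between the minima at the two ends of the path at ωB97M-V/def2-TZVP//B3LYP-D3(BJ)/def2-SVP in the gas phase. The climb comes out as a 95.0 kcal/mol barrier in electronic energy above the minimum at the reactant end of the path at ωB97M-V/def2-TZVP//B3LYP-D3(BJ)/def2-SVP in the gas phase. Set against that number, the blind forecast of 68.0 kcal/mol for the barrier in electronic energy above the minimum at the reactant end of the path at ωB97M-V/def2-TZVP//B3LYP-D3(BJ)/def2-SVP in the gas phase lies 27.0 kcal/mol under the calculated value.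

How far has each bond come at the top? I need a definition here: by bond order is meant the Wiberg bond order in the IAO basis, by charge the IAO charge, at B3LYP-D3(BJ)/def2-SVP. Bond by bond, C8-C1 stands at 68% of its change in bond order at the transition state, and C1-O3 stands at 70% of its change in bond order. For the ring closure, C8-C4 stands at 33% of its change in bond order. By that measure, the bond falls short of the forecaster's guess that it would be largely made. I note that the bond order of C1-O3 at the transition state, 0.75, is larger than that of C8-C4, 0.31. The remaining bond shows a C4-O3 bond order of 1.10 at the transition state. As for the sequence, along the path C1-O3 changes before C8-C4, and along the path the bonds change in one stage. The whole event has a synchronicity of 0.79 at the transition state.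

One number is left to place the saddle point on the path. Over the set, the three forming and breaking bonds have made 57% of their change in bond order on average at the transition state. As to where the saddle point lies, the blind forecast that the transition state would be late does not hold: the transition state is central.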